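The question: for the step `CC(=O)/[CH:9]=[N+:4](\C)[CH2-:6].CO/[CH:8]=[CH:1]/C>>CO[C@@H:8]1[C@H:9](C(C)=O)[N:4](C)[CH2:6][C@H:1]1C`, how high is the barrier, how long are the two forming bonds at the transition state, and where along the path does that transition state lie?

On seeing the structures, the forecaster reasoned that the acetyl group would pull charge away from C9 and that the free methylene end C6 would remain the more reactive terminus. The step drawn here, read from left to right, is a 1,3-dipolar cycloaddition of an azomethine ylide to an alkene. Partner A is `[CH2-:6]/[N+:4](C)=[CH:9]/C(C)=O`, which bears N4, C6 and C9, and partner B is `C/[CH:1]=[CH:8]/OC`, which bears C1 and C8.

As drawn, the acetyl group stands on C9, a methyl group on N4, the methoxy group on C8 and a methyl group on C1. C6 is a bare methylene end with the formal negative charge, and N4 carries the formal positive charge. Two bonds form, C9-C8 and C6-C1, and the double bonds C8-C1 and C9-N4 drop to single bonds. The product is a five-membered ring with one nitrogen, and that nitrogen is a neutral tertiary amine.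

The forecaster reasoned that the methoxy group would raise the occupied orbital of the alkene and put its largest coefficient on C1. That should make C1 the more nucleophilic end of the alkene. The forecaster expected C6-C1 to be the more advanced bond at the transition state, since it would join the two best matched atoms. C9-C8 should stay longer, since the acetyl group would withdraw density from C9 and both substituents would stand at that end. The forecaster expected a reasonably accessible path. The forecaster assumed that the complex of the two partners would be loosely bound and that counting from it would add to the barrier. With one bond partly developed and the other long, the transition state should lie early and closer to the separated partners than to the ring.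

Now the transition state of the calculation, which is exo and has the acetyl carbonyl group s-cis to the reacting double bond C9-N4. Endo and exo go by the alkene's methyl group here, and not by its ether group. The saddle point has C9-C8 at 2.57 Å at the transition state. The forecast of 2.45 Å for C9-C8 was 0.12 Å too short, which counts as a hit. At the other end of the new ring, the optimised structure has C6-C1 at 2.16 Å. The forecast of 2.20 Å for C6-C1 was 0.04 Å too long, which counts as a hit. The path closes with C9-C8 at 1.57 Å at the product end of the path and C6-C1 at 1.56 Å.

How far have these bonds come at the saddle point? Bond orders are Wiberg bond orders in the IAO basis and charges are IAO charges, at B3LYP-D3(BJ)/def2-SVP. The two forming bonds carry a bond order of 0.22 for C9-C8 at the transition state and a bond order of 0.40 for C6-C1. Measured as progress, C9-C8 has covered 24% of the way to its product bond order, and C6-C1 has covered 41% of the way to its product bond order. The two forming bonds have made 32% of their change in bond order on average. The blind forecast that the transition state would be early holds: this is an early transition state. The path runs in one stage, and along the path C6-C1 changes before C9-C8.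

Next comes the height of the climb. Unless something else is named, an energy here is an enthalpy at ωB97M-V/def2-TZVP on geometries from B3LYP-D3(BJ)/def2-SVP in the gas phase and a barrier is counted from the complex of the two partners. Which frontier orbitals of the two partners face each other across the narrower gap? The gap from the HOMO of partner B to the LUMO of partner A at B3LYP-D3(BJ)/def2-SVP, 4.3 eV, is smaller than the gap from the HOMO of partner A to the LUMO of partner B at B3LYP-D3(BJ)/def2-SVP, 6.1 eV. And the charge at the saddle point? Partner B has given up 0.04 e of charge at the transition state, and partner A has taken up 0.04 e of charge at the transition state. What does the saddle point cost in shape? The electronic distortion energy of partner A at B3LYP-D3(BJ)/def2-SVP in the gas phase, 11.8 kcal/mol, and that of partner B, 11.2 kcal/mol, are about the same. Contact between the partners brings an electronic interaction energy of -20.5 kcal/mol between the two distorted partners at the transition state at B3LYP-D3(BJ)/def2-SVP in the gas phase. Over the whole step the calculation reports a -41.5 kcal/mol reaction energy at ωB97M-V/def2-TZVP//B3LYP-D3(BJ)/def2-SVP in the gas phase, in enthalpy, between the minima at the two ends of the path. The climb itself remains. Level after level on the same structures (the saddle point and the minima on both sides, from B3LYP-D3(BJ)/def2-SVP), the barrier in enthalpy above the complex of the two partners in the gas phase reads 10.3 kcal/mol at B3LYP-D3(BJ)/def2-SVP, 12.4 kcal/mol at M06-2X/6-311+G(d,p), 11.3 kcal/mol at M06-2X/6-31G(d), 8.3 kcal/mol at PBE0-D3(BJ)/def2-SVP and 13.0 kcal/mol at ωB97M-V/def2-TZVP. The blind forecast of 14.0 kcal/mol for the barrier in enthalpy above the complex of the two partners at ωB97M-V/def2-TZVP//B3LYP-D3(BJ)/def2-SVP in the gas phase was 1.0 kcal/mol too high, which counts as a hit.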